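I start with what is drawn. The reactant is `C[CH:6](C)/[C:8](N)=[C:1](\O)[CH3:3]`. C1 and C8 share a double bond. C1 bears a hydroxyl group and the methyl carbon C3. C8 bears an amino group and the carbon C6. C6 carries two methyl groups and a single hydrogen, H6. C3 carries H3 among its hydrogens.

Now the products: `C[C:6](C)=[C:8](N)[C:1](O)=[CH2:3]` and `[H][H]`. I go through the bonds one at a time. C6-H6 breaks. C3-H3 breaks. H6-H3 forms. C6-C8 rises to a double bond. C3-C1 rises to a double bond. C8-C1 drops to a single bond. I count the reacting atoms: H3, C3, C1, C8, C6, H6. They form a ring of six atoms at the transition state.

What would one expect from the structures alone? The forecaster pictured both hydrogens leaving in a single cyclic transition state with no intermediate, so it expected a path in one stage. The forecaster reasoned that two strong bonds from carbon to hydrogen are traded for one bond between the hydrogens and some conjugation, so the step should be uphill and the barrier should sit high. It thought that the hydroxyl and amino groups would trim that barrier somewhat. The forecaster argued that an uphill step should have a transition state close to the products, so it expected a late one. It also expected the cleavages at carbon to run ahead of the closing of the new bond, so that C3-H3 would change before H6-H3.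

Now I walk the path. I fix my conventions once. On the energies: what follows is electronic energy at B3LYP-D3(BJ)/def2-SVP in the gas phase wherever nothing else is named, with each barrier counted from the minimum at the reactant end of the path. On the bonds: the bond orders are of Wiberg's kind, in the IAO basis.

I look at the reactant end of the stretch. What I want there is the distance between the two hydrogens and the state of the two bonds to carbon. In the calculation, at 2% of the stretch of the path in which the bonds change the electronic energy at B3LYP-D3(BJ)/def2-SVP in the gas phase is 49.6 kcal/mol above the minimum at the reactant end of the path, with H6-H3 at 1.76 Å (bond order 0.03), C6-H6 at 1.13 Å (0.86), C3-H3 at 1.13 Å (0.90).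

Next I want the top. Where does it lie? The transition state comes at 38% of the stretch of the path in which the bonds change. On its position: the blind forecast that the transition state would be late does not hold: judged by how far the bond changes have come, the transition state is central.

How high is the top? The path's own summit shows a barrier in electronic energy above the minimum at the reactant end of the path at B3LYP-D3(BJ)/def2-SVP in the gas phase that comes to 75.5 kcal/mol. A single-point energy on the same geometry gives a barrier in electronic energy above the minimum at the reactant end of the path at ωB97M-V/def2-TZVP//B3LYP-D3(BJ)/def2-SVP in the gas phase that comes to 83.7 kcal/mol. As for the height, the blind forecast of 65.0 kcal/mol for the barrier in electronic energy above the minimum at the reactant end of the path at B3LYP-D3(BJ)/def2-SVP in the gas phase came out 10.5 kcal/mol too low.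

Now the sequence. I ask where each of the bonds to hydrogen stands on its way. C6-H6 reaches half of its change at 36% of the stretch of the path in which the bonds change. C3-H3 reaches half of its change at 38% of that stretch. H6-H3 reaches half of its change at 42% of that stretch. For the two bonds at carbon, along the path C6-H6 and C3-H3 change together. The blind forecast that C3-H3 would change before H6-H3 along the path does not hold: along the path C3-H3 and H6-H3 change together.

I move on to the product side. Here I look at the pair of hydrogens and at what still ties them to C6 and C3. The computed path says that at 78% of the stretch of the path in which the bonds change the electronic energy at B3LYP-D3(BJ)/def2-SVP in the gas phase is 59.5 kcal/mol above the minimum at the reactant end of the path, with H6-H3 at 0.78 Å (bond order 0.87), C6-H6 at 1.91 Å (0.08), C3-H3 at 1.93 Å (0.08).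

One question is left: how many stages does the path have? Regarding its shape, the blind forecast that the path would run in one stage holds: the path runs in one stage.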